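I start with what is drawn. One partner is `[OH:1][S:9]C1CC1`. It holds a ring of three carbons. That ring is bonded to S9. S9 also carries O1, and O1 carries H1. So the sulfur has a carbon neighbour and an oxygen neighbour, and the only hydrogen on oxygen is H1. The other partner is `[CH:3]#[CH:6]`. Its two carbons are C3 and C6, joined by a triple bond. Each carries one hydrogen and nothing else. I see no substituent on either carbon.

Now I write the step out. The reaction is `[CH:3]#[CH:6].C1CC1[S:9][OH:1]>>C1CC1[S@@:9]([CH:6]=[CH2:3])=[O:1]`. As drawn, from left to right, this step is a syn addition of a sulfenic acid to an alkyne over five centres, giving the vinyl sulfoxide. Two reactants give one product. I read the bonds off the two sides. Two bonds form: C3-H1 and C6-S9. One bond breaks: O1-H1. H1 leaves O1 and lands on C3. S9 gets a new partner in C6. S9 goes from two neighbours to three: the ring carbon, O1 and C6. O1 stays on S9, drawn with a double bond on the product side. C3 and C6 are drawn with a double bond there. C3 holds two hydrogens on that side. The ring stands as drawn on both sides. I leave its carbons out of the bond list.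

Along the path the bonds change in one stage. I fix my terms before any number. The setting, unless another is named: electronic energy, B3LYP-D3(BJ)/def2-SVP, the gas phase, with a barrier measured from the complex of the two partners. By bond order is meant the Wiberg bond order in the IAO basis, by charge the IAO charge.

I follow the path now. The bonds to watch are C3-H1, C6-S9 and O1-H1. In the calculation, at 26% of the stretch of the path in which the bonds change, the electronic energy at B3LYP-D3(BJ)/def2-SVP in the gas phase is 10.7 kcal/mol above the complex of the two partners, with C3-H1 at 1.78 Å (bond order 0.11), C6-S9 at 2.55 Å (0.17), O1-H1 at 1.00 Å (0.75).

Where does the transition state lie? 51% of the stretch of the path in which the bonds change lies before the transition state. How far have the three bonds gone there? The three forming and breaking bonds have made 39% of their change in bond order at the transition state, on average: by that measure (under 40% early, over 60% late) it is early; where it lies on the way, in per cent of the stretch, is another measure. How high is the transition state? The climb comes out as a barrier of 15.4 kcal/mol at B3LYP-D3(BJ)/def2-SVP in the gas phase, in electronic energy, above the complex of the two partners. Beside it stands a barrier of 19.0 kcal/mol at ωB97M-V/def2-TZVP//B3LYP-D3(BJ)/def2-SVP in the gas phase, in electronic energy, above the complex of the two partners.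

Then I return to C3-H1, C6-S9 and O1-H1. On the computed path, at 96% of the stretch of the path in which the bonds change, the electronic energy at B3LYP-D3(BJ)/def2-SVP in the gas phase is 11.7 kcal/mol below the complex of the two partners, with C3-H1 at 1.10 Å (bond order 0.89), C6-S9 at 2.00 Å (0.78), O1-H1 at 1.93 Å (0.05). From the point at 96% of that stretch the energy has 8.3 kcal/mol yet to fall to the minimum at the product end of the path. The step has a reaction energy of -20.0 kcal/mol at B3LYP-D3(BJ)/def2-SVP in the gas phase, in electronic energy, between the minima at the two ends of the path.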